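A: In `c1ccc([C:8]2=[N:2][C@@H:4](c3ccco3)[CH2:3]2)cc1>>c1ccc([C:8](/[N:2]=[CH:4]\c2ccco2)=[CH2:3])cc1`, the one bond that has to break is C3-C4. C3-C8 rises to a double bond, N2-C4 rises to a double bond, and C8-N2 drops to a single bond.

B: What do the structures hold on either side?

A: The reactant has a ring of four atoms, C8, N2, C4 and C3, with a phenyl ring on C8 and a furan ring on C4. The product is an open chain running C3, C8, N2, C4, and both rings stay on the same atoms.

B: Name the step.

A: As drawn, from left to right, this step is a four-electron ring opening of a 1-azetine.

B: Then the open questions. How high is the saddle point above the start? From which starting point is that height counted? And how far does the number move with the level of theory on unchanged geometries?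

A: What follows is electronic energy at ωB97M-V/def2-TZVP on geometries from B3LYP-D3(BJ)/def2-SVP in the gas phase wherever nothing else is named, with each barrier counted from the reactant at its lowest located minimum. The climb to the saddle point comes out as a 40.0 kcal/mol barrier in electronic energy above the reactant at its lowest located minimum at ωB97M-V/def2-TZVP//B3LYP-D3(BJ)/def2-SVP in the gas phase.

B: This step starts from one molecule. Which other starting point does the count have?

A: There is a starting point of its own at the end of the path, and the climb from there comes out as a 40.0 kcal/mol barrier in electronic energy above the minimum at the reactant end of the path at ωB97M-V/def2-TZVP//B3LYP-D3(BJ)/def2-SVP in the gas phase.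

B: Now the level of theory, on the same geometries.

A: With the saddle point and the minima on both sides kept as optimised at B3LYP-D3(BJ)/def2-SVP, the barrier in electronic energy above the reactant at its lowest located minimum in the gas phase comes to 34.5 kcal/mol at B3LYP-D3(BJ)/def2-SVP, 34.8 kcal/mol at B3LYP-D3(BJ)/6-31G(d), 39.4 kcal/mol at M06-2X/6-311+G(d,p), 40.4 kcal/mol at M06-2X/6-31G(d) and 40.0 kcal/mol at ωB97M-V/def2-TZVP.

B: What does each change do, measured against the level of the geometries?

A: In electronic energy in the gas phase, the change from B3LYP-D3(BJ)/def2-SVP to B3LYP-D3(BJ)/6-31G(d)//B3LYP-D3(BJ)/def2-SVP moves the barrier, counted from the reactant at its lowest located minimum, by 0.3 kcal/mol, which counts as about the same.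

B: And the next one?

A: In electronic energy in the gas phase, the change from B3LYP-D3(BJ)/def2-SVP to M06-2X/6-31G(d)//B3LYP-D3(BJ)/def2-SVP raises the barrier, counted from the reactant at its lowest located minimum, by 6.0 kcal/mol.

B: The remaining one?

A: In electronic energy in the gas phase, the change from B3LYP-D3(BJ)/def2-SVP to M06-2X/6-311+G(d,p)//B3LYP-D3(BJ)/def2-SVP raises the barrier, counted from the reactant at its lowest located minimum, by 5.0 kcal/mol.

B: Where does the step lead?

A: The step has a reaction energy of 0.4 kcal/mol in electronic energy between the minima at the two ends of the path at ωB97M-V/def2-TZVP//B3LYP-D3(BJ)/def2-SVP in the gas phase. The same step shows a reaction energy of -5.7 kcal/mol in electronic energy between the minima at the two ends of the path at B3LYP-D3(BJ)/def2-SVP in the gas phase.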